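I start with the drawn structures. In `C[C:9](=O)[OH:7]`, C9 carries a methyl group, a carbonyl oxygen and the hydroxyl oxygen O7. In `[N:6]#[C:5]N`, C5 carries an amino group and is triply bonded to N6. Now the product, `C[C:9](=O)/[C:5](N)=[N:6]\[OH:7]`. C9 keeps its methyl group and its carbonyl oxygen, and it is now bonded to C5. O7 is now bonded to N6 and still has its hydrogen. C5 keeps the amino group. I write down the changes. C9-C5 forms, O7-N6 forms, and C9-O7 breaks. C5-N6 is drawn triple in the reactant and double in the product.

Next I need the saddle point of this step. In the calculation, the reacting atoms at the saddle point form a ring of four atoms: C9, C5, N6 and O7. That geometry and the minima on both sides were optimised at B3LYP-D3(BJ)/def2-SVP. Every other level here is a single point on those same geometries.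

Two questions are open. How high is this saddle point above the separated molecules? How far does that number differ from level to level? What follows is electronic energy at B3LYP-D3(BJ)/def2-SVP in the gas phase wherever nothing else is named, with each barrier counted from the separated molecules.

I take the shifts now. I begin with the level that keeps the same basis set. Going from B3LYP-D3(BJ)/def2-SVP to B3LYP/def2-SVP//B3LYP-D3(BJ)/def2-SVP, in electronic energy in the gas phase, raises the barrier, counted from the separated molecules, by 4.7 kcal/mol. Now the level with another functional and another basis set. Going from B3LYP-D3(BJ)/def2-SVP to M06-2X/def2-TZVP//B3LYP-D3(BJ)/def2-SVP, in electronic energy in the gas phase, raises the barrier, counted from the separated molecules, by 14.2 kcal/mol.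

With both shifts in hand, I turn to the barriers themselves. The barrier in electronic energy above the separated molecules in the gas phase, always with the saddle point and the minima on both sides as optimised at B3LYP-D3(BJ)/def2-SVP, comes to 79.5 kcal/mol at B3LYP-D3(BJ)/def2-SVP, 84.2 kcal/mol at B3LYP/def2-SVP and 93.7 kcal/mol at M06-2X/def2-TZVP.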